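`C/[N:8]=[C:7](\C)[O:6][C:4](=O)c1ccccc1Cl`

What does changing the group on C4 from 2-chlorophenyl to 4-methoxyphenyl do to the barrier of the shift of the acyl group from O6 to N8?

The two reactants are `C/[N:8]=[C:7](\C)[O:6][C:4](=O)c1ccccc1Cl` and `C/[N:8]=[C:7](\C)[O:6][C:4](=O)c1ccc(OC)cc1`. In each, C4 carries the aryl group and a carbonyl oxygen and is joined to O6. O6 is joined to C7, which bears a methyl group and is double-bonded to N8, and N8 bears a methyl group of its own. In the reaction, N8-C4 forms and O6-C4 breaks. C7-O6 rises to a double bond, and C7-N8 drops to a single bond. The varied group therefore sits directly on C4, the atom at which one bond forms and one breaks.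

The forecaster reasoned that the methoxy group would feed electron density into the carbonyl group at C4 and make C4 a poorer target for N8. The forecaster expected the chlorine to draw electron density away from C4 and make it a better target. It also reasoned that the chlorine would twist the ring away from the carbonyl group and cost the reactant some conjugation. The forecaster concluded that both effects would point to a lower barrier for the 2-chlorophenyl member, and it also guessed a size for the gap.

The level is ωB97M-V/def2-TZVP//B3LYP-D3(BJ)/def2-SVP in the gas phase and the energies are given in electronic energy, unless something else is named; a barrier is counted from the reactant at its lowest located minimum. On the direction of the effect, the blind forecast that the 2-chlorophenyl member would have the lower barrier holds: the barrier in electronic energy above the reactant at its lowest located minimum at ωB97M-V/def2-TZVP//B3LYP-D3(BJ)/def2-SVP in the gas phase for the 2-chlorophenyl member, 18.3 kcal/mol, is lower than that for the 4-methoxyphenyl member, 23.0 kcal/mol. In the calculation, the barrier in electronic energy above the reactant at its lowest located minimum at ωB97M-V/def2-TZVP//B3LYP-D3(BJ)/def2-SVP in the gas phase of the 2-chlorophenyl member lies 4.7 kcal/mol below that of the 4-methoxyphenyl member. The size of the gap is the second point: the blind forecast of 2.5 kcal/mol for the gap by which the 2-chlorophenyl member would lie below the other, both barriers taken in electronic energy above the reactant at its lowest located minimum at ωB97M-V/def2-TZVP//B3LYP-D3(BJ)/def2-SVP in the gas phase, came out 2.2 kcal/mol too small.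

Now the two transition states. By bond order is meant the Wiberg bond order in the IAO basis, by charge the IAO charge, at B3LYP-D3(BJ)/def2-SVP. The bonds to ask about at C4 are N8-C4 and O6-C4, and then the charges on N8, O6 and C4. Here the two members are about the same in the mean share of their change in bond order that the two forming and breaking bonds have made, the charge on N8, the charge on O6, the charge on C4 and the synchronicity, all at the transition state. Along the path, the transition state is central in both members.

The step ends at `C[C:7](=[O:6])[N:8](C)[C:4](=O)c1ccccc1Cl` and `COc1ccc([C:4](=O)[N:8](C)[C:7](C)=[O:6])cc1`, in which N8 carries both carbonyl groups. For this end point, the reaction energy in electronic energy between the separate, relaxed molecules of the two sides at ωB97M-V/def2-TZVP//B3LYP-D3(BJ)/def2-SVP in the gas phase for the 2-chlorophenyl member, -18.5 kcal/mol, is lower than that for the 4-methoxyphenyl member, -14.4 kcal/mol. Finally, for the two barriers, the barrier in electronic energy above the reactant at its lowest located minimum at B3LYP-D3(BJ)/def2-SVP in the gas phase for the 2-chlorophenyl member, 17.3 kcal/mol, is lower than that for the 4-methoxyphenyl member, 21.9 kcal/mol.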